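The bonds to be made and broken are read from the labelled atoms of `C/[CH:2]=[N+:9](/C)[O-:8].CS(=O)(=O)/[N:4]=[CH:5]/C>>CS(=O)(=O)[N:4]1[C@@H:2](C)[N:9](C)[O:8][C@@H:5]1C`. The step drawn here, read from left to right, is a 1,3-dipolar cycloaddition of a nitrone to an imine. The left side holds two separate molecules. The nitrone `C/[CH:2]=[N+:9](/C)[O-:8]` has a double bond C2-N9, with a formal positive charge on N9 and a formal negative charge on O8; C2 carries a methyl group and one hydrogen, and N9 carries a methyl group. The imine `CS(=O)(=O)/[N:4]=[CH:5]/C` has a double bond N4-C5; N4 carries the methylsulfonyl group, and C5 carries a methyl group and one hydrogen. The right side holds one molecule, `CS(=O)(=O)[N:4]1[C@@H:2](C)[N:9](C)[O:8][C@@H:5]1C`. Two bonds form: C2-N4 joins the carbon of the nitrone to the nitrogen of the imine, and O8-C5 joins the oxygen of the nitrone to the carbon of the imine. C2-N9 drops to a single bond, and N4-C5 drops to a single bond. No pair of atoms bonded on the left side is parted on the right. The new ring is five-membered, with O8, N9, C2, N4 and C5 as its members. N9 and O8 carry no formal charge in the product. C2 and C5 are stereocentres there, each drawn with a defined configuration. In this class two molecules become one; a reaction energy here is the product side's energy less the reactant side's, taken between the separate, relaxed molecules of the two sides; energies, geometries and harmonic frequencies alike come from B3LYP-D3(BJ)/def2-SVP, gas phase; free energies are for ideal gases at 298.15 K, each species at 1 atm. The electronic reaction energy of this step, -24.0 kcal/mol, becomes -5.4 kcal/mol in free energy: the correction amounts to +18.6 kcal/mol. By itself the entropy term is +15.5 kcal/mol: of two molecules' translation and rotation only one molecule's is left in the product; beside the entropy term stands +3.1 kcal/mol of zero-point energy and thermal enthalpy. For the 22,021 computed steps of whatever class in which two molecules become one, the largest with 28 non-hydrogen atoms, the correction has a median of +18.1 kcal/mol, and four in five lie between +16.1 kcal/mol and +19.7 kcal/mol; for a similar step of a class not counted here: add 18.1 kcal/mol to its electronic reaction energy; margin 2.0 kcal/mol. That margin comes from the classes counted, most of them cycloadditions, and does not hold for every class: many steps that join two molecules add only about 15 kcal/mol. +17.6 kcal/mol is the median correction of 73 counted steps of this one class; four in five of them lie from +17.0 kcal/mol to +18.6 kcal/mol; the step told here stands at the upper end of that range. With the class known, add 17.6 kcal/mol to a further step's electronic reaction energy to get the one in free energy, with a margin of 1.0 kcal/mol, as far as that range reaches from the median; such a margin covers the correction alone and says nothing of how accurate either reaction energy is. On this step the coarser rule gives -5.9 kcal/mol against -5.4 kcal/mol computed: 0.5 kcal/mol apart, inside the coarser rule's margin of 2.0 kcal/mol. By the class's rule the estimate is -24.0 kcal/mol plus 17.6 kcal/mol, or -6.4 kcal/mol: a gap of 1.0 kcal/mol to the computed -5.4 kcal/mol, inside that rule's margin of 1.0 kcal/mol; on this step the rule by the count of molecules is the closer of the two.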